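In the reaction as drawn, `CC(=O)/[CH:8]=[CH:3]/[CH2:5][N:2]=[N+:4]=[N-:1]>>CC(=O)[C@@H:8]([CH:3]=[CH2:5])[N:1]=[N+:4]=[N-:2]`, an acetyl group sits on C8 and an azide group sits on C5, bonded there through N2. As drawn, from left to right, this step is a [3,3]-sigmatropic shift of an allylic azide (Winstein rearrangement). The reactant, `CC(=O)/[CH:8]=[CH:3]/[CH2:5][N:2]=[N+:4]=[N-:1]`, is an open-chain ketone: the acetyl carbon is joined to C8, C8 is double-bonded to C3, and C3 is joined to the methylene carbon C5, which bears the azide. The product, `[CH2:5]=[CH:3][C@@H:8]([N:1]=[N+:4]=[N-:2])C(C)=O`, is an isomer of it, again a ketone with an azide group. On the product side N1-C8 is the new bond, and N2-C5 is gone. C3-C8 drops to a single bond and C5-C3 rises to a double bond, leaving C5 as the methylene end of a vinyl group on C8. N1, the free end of the azide in the reactant, is the nitrogen bonded to carbon in the product, and N2 is the free end there. C8 carries four different groups in the product: hydrogen, acetyl, vinyl and azide, and it is drawn as a stereocentre. All energies are electronic energies in the gas phase; the two levels differ in how the energy is computed, not in the structures: the geometries are those of B3LYP-D3(BJ)/def2-SVP; reaction energies are differences between the reactant and the product, each at its lowest located minimum. The reaction energy of this step is 4.2 kcal/mol at B3LYP-D3(BJ)/def2-SVP, 2.8 kcal/mol at ωB97M-V/def2-TZVP: a shift of -1.4 kcal/mol. Within the class, over 108 counted steps, the median shift is -1.6 kcal/mol and eight of ten fall between -2.5 kcal/mol and -0.5 kcal/mol; among those counted, this step lies inside that span. As to a further step of the class, take 1.6 kcal/mol off its reaction energy at B3LYP-D3(BJ)/def2-SVP to estimate the one at ωB97M-V/def2-TZVP, allowing 1.1 kcal/mol (how far that span reaches from its median); such a margin covers the move from one level to the other and says nothing of the error left at the second. This step by the rule: 4.2 kcal/mol less 1.6 kcal/mol comes to 2.6 kcal/mol, where ωB97M-V/def2-TZVP gives 2.8 kcal/mol, a gap of 0.2 kcal/mol, inside the margin.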